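`CC[S:7]C.FC(F)(F)[C:1](=[O:3])[O:4][OH:5]`

Which bonds have to be made and which broken among S7, O5, O4, O3 and H5? You can read that off the reaction as drawn: `CC[S:7]C.FC(F)(F)[C:1](=[O:3])[O:4][OH:5]>>CC[S@:7](C)=[O:5].FC(F)(F)[C:1]([OH:3])=[O:4]`. The step drawn here, read from left to right, is an oxidation of a sulfide or thiophene at sulfur by a peracid.

Take it bond by bond with me. Two bonds form: S7-O5 and H5-O3. Two bonds break: O5-H5 and O5-O4. Inside the acid, two further bonds change their order: O4-C1 rises to a double bond, and C1-O3 drops to a single bond.

What are the molecules? On the left you have `CC[S:7]C`, ethyl methyl sulfide. Its sulfur, S7, carries an ethyl group and a methyl group, and those two carbons are its only neighbours. Beside it stands `[O:3]=[C:1]([O:4][OH:5])C(F)(F)F`, trifluoroperacetic acid. Walk along its chain with me. C1 carries a trifluoromethyl group, is double-bonded to O3 and singly bonded to O4. O4 is joined to O5, and O5 bears H5. So the oxygen that S7 takes is the terminal oxygen of the peroxide unit, the one that holds the hydrogen.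

And on the right? There you find `CC[S@:7](C)=[O:5]`, ethyl methyl sulfoxide. S7 still holds its ethyl and methyl groups, now with O5 drawn as a double-bonded oxygen, and the sulfur is drawn with a defined configuration. The other product is `[O:4]=[C:1]([OH:3])C(F)(F)F`, trifluoroacetic acid, with the trifluoromethyl group still on C1.

Where does H5 end up? On O3, the atom that was the carbonyl oxygen of the acid on the left. O3 is now the hydroxyl oxygen, and O4, which was bound to O5, is now the carbonyl oxygen. The two oxygens on C1 have exchanged their roles, and O5 has exchanged both its neighbours for S7.

What stays untouched? The ethyl group, the methyl group and the trifluoromethyl group keep all their bonds as drawn. All six bond changes belong to this one step, and its path runs from the saddle point down to both ends.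

Counted from the complex of the two partners, the energies are electronic, at B3LYP-D3(BJ)/def2-SVP in the gas phase; how far a bond has come is measured by the share made of its change in Wiberg bond order from end to end of the path. The barrier comes to 10.5 kcal/mol, the reaction energy to -46.1 kcal/mol. The saddle point has S7-O5 at 2.31 Å (bond order 0.34), H5-O3 at 1.85 Å (bond order 0.08), O5-H5 at 0.99 Å (bond order 0.77) and O5-O4 at 1.72 Å (bond order 0.61). On the mean the four forming and breaking bonds have come 17% of their way at the saddle point; the 78 steps of its class computed alike show a median of 26%, eight of ten between 21% and 32%: this step lies under the lower end of that span. Cut in two at their median reaction energy, -41.9 kcal/mol, these steps part so: the more downhill half has its saddle points at a median of 24%, the other half at 28%: in this class the bonds have come less far at the saddle points of the more downhill steps; this step is of the more downhill half. From class to class: of the 154 classes computed alike, the third whose median reaction energies are the most downhill (-108.0 kcal/mol to -35.0 kcal/mol) has its classes' saddle points at a median of 26%, the middle third 39%, the third at the uphill end (-10.0 kcal/mol to +38.3 kcal/mol) 51%; this step's class, at -41.9 kcal/mol, is of the first third; for related steps textbooks know this direction, the more downhill the earlier the saddle point, as the Hammond postulate. Eight of ten or more of the steps of this step's class keep within 6 points of its median; allow for as much on a next step of the class; less far the more downhill that next step is. A basis as small as def2-SVP describes oxidised sulfur poorly. For steps of this kind the more reliable ωB97M-V/def2-TZVP puts the reaction energy about 10 kcal/mol lower than B3LYP-D3(BJ)/def2-SVP does, which would make it about -56 kcal/mol for this step. At ωB97M-V/def2-TZVP the median reaction energy for this step's class would be about -52 kcal/mol in place of -41.9 kcal/mol.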